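`C[C:8]#[N+:5][S-:9].COC(=O)O[CH:3]=[C:4](C)C`

What happens to this cycloaddition when the methyl group on C8 is replaced by a difluoromethyl group?

Start with the drawings, before any energy. One partner is a nitrile sulfide, a chain of three atoms, C8, N5 and S9, with the varied group on C8. The other partner is the same in both reactions: an enol carbonate whose double bond joins C3 to C4. C3 carries the carbonate oxygen and a hydrogen, and C4 carries two methyl groups. The methyl member is `C[C:8]#[N+:5][S-:9].COC(=O)O[CH:3]=[C:4](C)C>>COC(=O)O[C@@H:3]1[C:8](C)=[N:5][S:9][C:4]1(C)C`, and the difluoromethyl member is `FC(F)[C:8]#[N+:5][S-:9].COC(=O)O[CH:3]=[C:4](C)C>>COC(=O)O[C@@H:3]1[C:8](C(F)F)=[N:5][S:9][C:4]1(C)C`. Two bonds form, C8-C3 and S9-C4. C3-C4 drops to a single bond, and C8-N5 goes from a triple bond to a double bond as drawn. The product holds a five-membered ring. So the one change stands directly on an atom that gains a new bond.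

Now think as a forecaster did, with only these structures in hand. The forecaster expected the oxygen on C3 and the two methyl groups on C4 to make the alkene electron rich. It reasoned that the filled orbital of the alkene should then meet the empty orbital of the nitrile sulfide. A methyl group on C8 was thought to push that empty orbital up. The forecaster expected a difluoromethyl group to pull it down and to leave C8 more electrophilic. It concluded that the difluoromethyl member would have the lower barrier. The forecaster also guessed how wide the gap between the two barriers would be.

Throughout from here, the level is ωB97M-V/def2-TZVP//B3LYP-D3(BJ)/def2-SVP in the gas phase and the energies are given in electronic energy, unless something else is named; a barrier is counted from the separated molecules. On the direction of the effect: the blind forecast that the difluoromethyl member would have the lower barrier holds: the barrier in electronic energy above the separated molecules at ωB97M-V/def2-TZVP//B3LYP-D3(BJ)/def2-SVP in the gas phase for the difluoromethyl member, 9.1 kcal/mol, is lower than that for the methyl member, 13.5 kcal/mol. The blind forecast of 2.5 kcal/mol for the gap by which the difluoromethyl member would lie below the other, both barriers taken in electronic energy above the separated molecules at ωB97M-V/def2-TZVP//B3LYP-D3(BJ)/def2-SVP in the gas phase, came out 1.9 kcal/mol too small, which counts as a hit. Stated from one member to the other, the barrier in electronic energy above the separated molecules at ωB97M-V/def2-TZVP//B3LYP-D3(BJ)/def2-SVP in the gas phase of the methyl member lies 4.4 kcal/mol above that of the difluoromethyl member.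

Now look at each transition state. The bond to ask about is C8-C3, on the atom that carries the group, and then S9-C4, at the other end of the chain. For that question, by bond order is meant the Wiberg bond order in the IAO basis, at B3LYP-D3(BJ)/def2-SVP. Set the two transition states beside each other and the two members are about the same in the mean share of their change in bond order that the two forming bonds have made, the share of its change in bond order that C8-C3 has made, the share of its change in bond order that S9-C4 has made and the synchronicity, all at the transition state. On the position along the path, the transition state is early in both members.

Then go to where the step ends, at the ring product. The reaction energy in electronic energy between the separate, relaxed molecules of the two sides at ωB97M-V/def2-TZVP//B3LYP-D3(BJ)/def2-SVP in the gas phase for the difluoromethyl member, -58.4 kcal/mol, is lower than that for the methyl member, -48.3 kcal/mol.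

You can judge for yourself how far the effect hangs on the method from one last pair of barriers. The barrier in electronic energy above the separated molecules at B3LYP-D3(BJ)/def2-SVP in the gas phase for the difluoromethyl member, 3.1 kcal/mol, is lower than that for the methyl member, 8.1 kcal/mol.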